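`C/[C:7]([CH3:3])=[CH:1]/[CH:6]=[N:5]/c1ccc(Br)cc1`

Two methyl groups sit on C7 and a bromophenyl ring sits on N5 in the reaction `C/[C:7]([CH3:3])=[CH:1]/[CH:6]=[N:5]/c1ccc(Br)cc1>>C[C:7](=[CH2:3])/[CH:1]=[CH:6]\[NH:5]c1ccc(Br)cc1`. As drawn, from left to right, this step is a [1,5] sigmatropic shift of hydrogen from a methyl group, cis to the imine carbon and facing the lone pair of nitrogen, to the nitrogen of a 1-azadiene, giving a dienamine. The reactant `CC(C)=C/C=N/c1ccc(Br)cc1` is an open chain in which C7 is double-bonded to C1, C1 is single-bonded to C6, and C6 is double-bonded to N5. C1 and C6 each carry one hydrogen atom, and N5 carries none. One of the methyl groups on C7 is C3, whose three hydrogen atoms include H3. Bromine stands on the ring para to N5. The product `[CH2:3]=[C:7](C)/[CH:1]=[CH:6]\[NH:5]c1ccc(Br)cc1` is the dienamine. The H3-N5 bond is new on the product side, and the H3-C3 bond is gone: H3 passes from C3 to N5. C3-C7 rises to a double bond, which leaves C3 as a methylene end with two hydrogen atoms. C1-C6 rises to a double bond. C7-C1 drops to a single bond, and C6-N5 drops to a single bond. On the product side, the three partners of N5 are C6, H3 and the ring, and those of C7 are C3, C1 and the remaining methyl group. Reaction energies are differences between the reactant and the product, each at its lowest located minimum; both levels are run on one set of geometries, from B3LYP-D3(BJ)/def2-SVP; all energies are electronic energies in the gas phase. This step's reaction energy reads 1.4 kcal/mol at M06-2X/def2-TZVP and 2.5 kcal/mol at ωB97M-V/def2-TZVP, a shift of +1.1 kcal/mol. Among the 71 steps counted for this class, the median shift is +1.1 kcal/mol, with eight of ten between +0.7 kcal/mol and +1.4 kcal/mol; among those counted, this step lies inside that span. With a further step of this class in hand, the estimate of the reaction energy at ωB97M-V/def2-TZVP is the value at M06-2X/def2-TZVP plus 1.1 kcal/mol, with a margin of 0.4 kcal/mol (how far that span reaches from its median); such a margin covers the move from one level to the other and says nothing of the error left at the second. Worked on this step, 1.4 kcal/mol plus 1.1 kcal/mol makes 2.5 kcal/mol: the value at ωB97M-V/def2-TZVP, to the tenth.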